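In `Br[c:6]1[cH:9][cH:1]o[cH:8]1` the bromine sits on C6, a ring carbon placed between C8 and C9. C8 and C1 are the two carbons next to the ring oxygen, and each carries a hydrogen. In `C1CC1[CH:3]=[O:5]` the aldehyde carbon C3 bears a cyclopropyl ring and is double-bonded to O5. The product `Br[C:6]1=[CH:9][C@@H:1]2O[C@H:8]1[O:5][C@@H:3]2C1CC1` keeps the bromine on C6 and the cyclopropyl ring on C3. Two bonds form: C1-C3 is a new bond between carbons, and C8-O5 is a new bond between carbon and oxygen, which leaves C8 attached to two oxygen atoms. Within the former furan, C1-C9 drops to a single bond, C6-C8 drops to a single bond, and C9-C6 rises to a double bond. In the aldehyde, C3-O5 drops to a single bond. At the saddle point the reacting atoms C1, C9, C6, C8, O5 and C3 form a ring of six atoms, and the arrangement is endo. The saddle point and the minima on both sides were optimised at B3LYP-D3(BJ)/def2-SVP in the gas phase; each further level is a single point on those geometries.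

How high is the barrier at the level of the geometries, and what does each further level make of it? A convention comes ahead of any energy: what follows is electronic energy at B3LYP-D3(BJ)/def2-SVP in the gas phase wherever nothing else is named, with each barrier counted from the separated molecules. For the addition of the aldehyde across C1 and C8, the barrier in electronic energy above the separated molecules in the gas phase, always with the saddle point and the minima on both sides as optimised at B3LYP-D3(BJ)/def2-SVP, comes to 27.2 kcal/mol at B3LYP-D3(BJ)/def2-SVP, 33.8 kcal/mol at B3LYP/def2-SVP, 29.8 kcal/mol at B3LYP-D3(BJ)/def2-TZVP and 26.4 kcal/mol at M06-2X/6-31G(d).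

What does each side of the reaction weigh against the other? The level of the geometries yields a 6.6 kcal/mol reaction energy in electronic energy between the separate, relaxed molecules of the two sides at B3LYP-D3(BJ)/def2-SVP in the gas phase. The single points follow with a 14.4 kcal/mol reaction energy in electronic energy between the separate, relaxed molecules of the two sides at B3LYP/def2-SVP//B3LYP-D3(BJ)/def2-SVP in the gas phase. Next comes an 11.0 kcal/mol reaction energy in electronic energy between the separate, relaxed molecules of the two sides at B3LYP-D3(BJ)/def2-TZVP//B3LYP-D3(BJ)/def2-SVP in the gas phase. The remaining single point returns a -0.4 kcal/mol reaction energy in electronic energy between the separate, relaxed molecules of the two sides at M06-2X/6-31G(d)//B3LYP-D3(BJ)/def2-SVP in the gas phase.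

How far does each barrier stand from that of the geometries' own level? Set against B3LYP-D3(BJ)/def2-SVP, B3LYP/def2-SVP//B3LYP-D3(BJ)/def2-SVP raises the barrier, counted from the separated molecules, by 6.6 kcal/mol, both in electronic energy in the gas phase. Set against B3LYP-D3(BJ)/def2-SVP, B3LYP-D3(BJ)/def2-TZVP//B3LYP-D3(BJ)/def2-SVP raises the barrier, counted from the separated molecules, by 2.7 kcal/mol, both in electronic energy in the gas phase. Set against B3LYP-D3(BJ)/def2-SVP, M06-2X/6-31G(d)//B3LYP-D3(BJ)/def2-SVP moves the barrier, counted from the separated molecules, by 0.7 kcal/mol, which counts as about the same, both in electronic energy in the gas phase. Outside that comparison, ωB97M-V/def2-TZVP, which benchmarks usually find more accurate, gives this step a barrier of 27.9 kcal/mol and a reaction energy of +2.5 kcal/mol on the same geometries.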